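Look at what sits on the reacting carbons. In `CO[CH:3]=[C:5]=O` a methoxy group and a hydrogen stand on C3, and C3 is double-bonded to C5, the central ketene carbon, which also carries its own carbonyl oxygen. In `[O:6]=[C:2]=CBr` the central ketene carbon is C2, double-bonded to O6, and its other neighbour is the carbon that holds the bromine and a hydrogen. In the product `CO[C@H:3]1[C:5](=O)[O:6]/[C:2]1=C\Br` the methoxy group is still on C3, which is now bonded to both C2 and C5. C5 is a ring carbonyl carbon joined to O6, and C2 has a double bond out of the ring to the carbon with the bromine. The product's ring has four atoms: C3, C5, O6 and C2. C3-C2 forms and C5-O6 forms. C3-C5 drops to a single bond and C2-O6 drops to a single bond.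

As drawn, from left to right, this step is a [2+2] cycloaddition of two ketenes to a 4-alkylidene beta-lactone (the diketene type).

For the energies, the level is B3LYP-D3(BJ)/def2-SVP in the gas phase and the energies are given in electronic energy, unless something else is named; a barrier is counted from the separated molecules. The saddle point and the minima on both sides were optimised at B3LYP-D3(BJ)/def2-SVP, and every other level here is a single point on those geometries. What happens to the barrier at each other level? What height does each level give? And what does each give for the reaction energy?

Start with the level whose name stands closest to the geometry's own. Going from B3LYP-D3(BJ)/def2-SVP to B3LYP/6-31G(d)//B3LYP-D3(BJ)/def2-SVP, in electronic energy in the gas phase, raises the barrier, counted from the separated molecules, by 3.1 kcal/mol. Keep that basis set and change the functional. Going from B3LYP-D3(BJ)/def2-SVP to M06-2X/6-31G(d)//B3LYP-D3(BJ)/def2-SVP, in electronic energy in the gas phase, moves the barrier, counted from the separated molecules, by 0.2 kcal/mol, which counts as about the same. Next take the basis set of the geometry with a third functional. Going from B3LYP-D3(BJ)/def2-SVP to PBE0-D3(BJ)/def2-SVP//B3LYP-D3(BJ)/def2-SVP, in electronic energy in the gas phase, lowers the barrier, counted from the separated molecules, by 1.8 kcal/mol. Keep that functional and change the basis set. Going from B3LYP-D3(BJ)/def2-SVP to PBE0-D3(BJ)/def2-TZVP//B3LYP-D3(BJ)/def2-SVP, in electronic energy in the gas phase, lowers the barrier, counted from the separated molecules, by 1.2 kcal/mol. Keep that basis set for the last functional. Going from B3LYP-D3(BJ)/def2-SVP to ωB97M-V/def2-TZVP//B3LYP-D3(BJ)/def2-SVP, in electronic energy in the gas phase, raises the barrier, counted from the separated molecules, by 2.5 kcal/mol.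

Those are differences. Now the heights themselves, in the same order, with the geometry's own level in front. With the saddle point and the minima on both sides kept as optimised at B3LYP-D3(BJ)/def2-SVP, the barrier in electronic energy above the separated molecules in the gas phase comes to 7.6 kcal/mol at B3LYP-D3(BJ)/def2-SVP, 10.7 kcal/mol at B3LYP/6-31G(d), 7.4 kcal/mol at M06-2X/6-31G(d), 5.8 kcal/mol at PBE0-D3(BJ)/def2-SVP, 6.3 kcal/mol at PBE0-D3(BJ)/def2-TZVP and 10.1 kcal/mol at ωB97M-V/def2-TZVP.

Now the other end of the step, the two ketenes set against the ring product. For this change the calculation finds a reaction energy in electronic energy between the separate, relaxed molecules of the two sides at B3LYP-D3(BJ)/def2-SVP in the gas phase that comes to -40.9 kcal/mol. The first single point yields a reaction energy in electronic energy between the separate, relaxed molecules of the two sides at B3LYP/6-31G(d)//B3LYP-D3(BJ)/def2-SVP in the gas phase that comes to -38.5 kcal/mol. Next comes a reaction energy in electronic energy between the separate, relaxed molecules of the two sides at M06-2X/6-31G(d)//B3LYP-D3(BJ)/def2-SVP in the gas phase that comes to -46.9 kcal/mol. Then there is a reaction energy in electronic energy between the separate, relaxed molecules of the two sides at PBE0-D3(BJ)/def2-SVP//B3LYP-D3(BJ)/def2-SVP in the gas phase that comes to -48.9 kcal/mol. Beside it stands a reaction energy in electronic energy between the separate, relaxed molecules of the two sides at PBE0-D3(BJ)/def2-TZVP//B3LYP-D3(BJ)/def2-SVP in the gas phase that comes to -44.5 kcal/mol. The last single point supplies a reaction energy in electronic energy between the separate, relaxed molecules of the two sides at ωB97M-V/def2-TZVP//B3LYP-D3(BJ)/def2-SVP in the gas phase that comes to -41.5 kcal/mol.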